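Only the structures lay before the forecaster, with the list of bonds that change, and no number of the calculation was in view. The step as drawn is `C/[CH:3]=[CH:4]/Br.Fc1c(F)c(F)c([C:6](=[O:2])[O:9][OH:10])c(F)c1F>>C[C@@H:3]1[C@@H:4](Br)[O:10]1.Fc1c(F)c(F)c([C:6]([OH:2])=[O:9])c(F)c1F`. The step drawn here, read from left to right, is an epoxidation of an alkene by a peracid (the Prilezhaev reaction). Partner A is `C/[CH:3]=[CH:4]/Br`, which bears C3 and C4, and partner B is `[O:2]=[C:6]([O:9][OH:10])c1c(F)c(F)c(F)c(F)c1F`, which bears H10, O2, C6, O9 and O10. In the drawing C3 bears the methyl group and C4 the bromine. O10 is the terminal oxygen of the peroxy group and carries H10, while O9 links it to C6, which also bears O2 and the fluorinated ring. Three bonds form, C3-O10, C4-O10 and H10-O2, and two break, O10-O9 and O10-H10. Meanwhile C3-C4 drops to a single bond, O9-C6 rises to a double bond and C6-O2 drops to a single bond. One product, `C[C@H]1O[C@@H]1Br`, holds a three-membered ring. The other, `O=C(O)c1c(F)c(F)c(F)c(F)c1F`, is the carboxylic acid.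

The forecaster reasoned that the fluorinated ring would pull electron density from the peroxy linkage and make O10 strongly electrophilic. It reasoned that the oxygen-oxygen bond should be easy to break and that the barrier should sit below that of an ordinary peracid. The forecaster thought that the methyl group on C3 would donate a little density into the double bond and that the bromine on C4 would withdraw some. The forecaster judged that these two effects would roughly cancel and that the barrier would lie in the usual range for simple alkenes. The forecaster pictured a saddle point governed by the stretch of O10-O9 and the approach of O10 to the alkene carbons. The hydrogen transfer should lag and should only be beginning at that point. O10-H10 should therefore stay hardly longer than its normal value and remain a covalent bond, while O10-O9 should be stretched appreciably. The forecaster inferred a central transition state from long carbon-oxygen bonds and an unmoved proton on one side and a substantially broken O10-O9 on the other.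

The calculation takes up these questions in turn, beginning with the geometry. For the peroxide bond it has O10-O9 measuring 1.43 Å at the reactant end of the path and O10-O9 measuring 1.83 Å at the transition state. The forecast of 1.86 Å for O10-O9 was 0.03 Å too long, which counts as a hit. The oxygen-hydrogen bond shows O10-H10 measuring 0.99 Å at the reactant end of the path and O10-H10 measuring 1.00 Å at the transition state. On this distance, the forecast of 1.02 Å for O10-H10 was 0.02 Å too long, which counts as a hit. Of the two contacts to the alkene carbons, C4-O10 at the transition state, 2.24 Å, is longer than C3-O10, 1.96 Å. The same two bonds end with C3-O10 measuring 1.45 Å at the product end of the path and C4-O10 measuring 1.40 Å. The hydrogen and O2 stand apart with H10-O2 measuring 1.67 Å at the transition state, against H10-O2 measuring 0.99 Å at the product end of the path.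

The lengths leave open the electronic side of the structure. Charges are IAO charges and bond orders are Wiberg bond orders in the IAO basis, at B3LYP-D3(BJ)/def2-SVP. O10-O9 stands at 48% of its change in bond order at the transition state, and C3-O10 stands at 39% of its change in bond order. C4-O10 stands at 24% of its change in bond order, H10-O2 stands at 12% of its change in bond order, and O10-H10 stands at 8% of its change in bond order. Across the step, the several forming and breaking bonds have made 26% of their change in bond order on average. The blind forecast that the transition state would be central does not hold: the saddle point is early. Along the path the bonds change in one stage. Within that stage, along the path C3-O10 changes before C4-O10, and along the path H10-O2 and O10-H10 change together. Around C6 the saddle point has an O9-C6 bond order of 1.32 at the transition state and a C6-O2 bond order of 1.60, with a C3-C4 bond order of 1.49 in partner A.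

The flow of charge between the molecules is the next matter. Partner A has given up 0.34 e of charge at the transition state, and partner B has taken up 0.34 e of charge at the transition state. Within partner B the calculation places O9 with a charge of -0.14 e at the reactant end of the path and O9 with a charge of -0.32 e at the transition state. Within partner A it places C3 with a charge of -0.12 e at the reactant end of the path and C3 with a charge of -0.01 e at the transition state.

The energies remain. What follows is electronic energy at ωB97X-D/def2-SVP on geometries from B3LYP-D3(BJ)/def2-SVP in the gas phase, with each barrier counted from the complex of the two partners, wherever nothing else is named. The two partners are bent away from their relaxed shapes at the saddle point, and the electronic distortion energy of partner A at B3LYP-D3(BJ)/def2-SVP in the gas phase, 2.6 kcal/mol, is smaller than that of partner B, 26.2 kcal/mol. Set against that stands an electronic interaction energy of -17.2 kcal/mol between the two distorted partners at the transition state at B3LYP-D3(BJ)/def2-SVP in the gas phase. Between the two ends of the path lies a reaction energy that comes to -62.3 kcal/mol between the minima at the two ends of the path, in electronic energy at ωB97X-D/def2-SVP//B3LYP-D3(BJ)/def2-SVP in the gas phase. The medium enters next. Going from the gas phase to a conductor-like polarizable continuum model of acetonitrile at B3LYP-D3(BJ)/def2-SVP, in electronic energy, lowers the barrier, counted from the separated molecules, by 1.8 kcal/mol. Going from the gas phase to the SMD (solvation model based on density) continuum model of acetonitrile at B3LYP-D3(BJ)/def2-SVP, in electronic energy, lowers the barrier, counted from the separated molecules, by 1.1 kcal/mol. Going from the gas phase to a conductor-like polarizable continuum model of toluene at B3LYP-D3(BJ)/def2-SVP, in electronic energy, moves the barrier, counted from the separated molecules, by 0.9 kcal/mol: the two values count as about the same. The final question is the height of the saddle point above the complex. With the saddle point and the minima on both sides kept as optimised at B3LYP-D3(BJ)/def2-SVP, the barrier in electronic energy above the complex of the two partners in the gas phase comes to 18.2 kcal/mol at B3LYP-D3(BJ)/def2-SVP, 16.8 kcal/mol at B3LYP-D3(BJ)/def2-TZVP, 31.6 kcal/mol at M06-2X/6-31G(d), 21.3 kcal/mol at PBE0-D3(BJ)/def2-SVP and 27.3 kcal/mol at ωB97X-D/def2-SVP. The blind forecast of 14.0 kcal/mol for the barrier in electronic energy above the complex of the two partners at ωB97X-D/def2-SVP//B3LYP-D3(BJ)/def2-SVP in the gas phase was 13.3 kcal/mol too low.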